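`O=[S@@:5]1[CH2:8][CH:6]=[CH:3][CH2:9][O:1]1>>O=[S:5]=[O:1].[CH2:8]=[CH:6][CH:3]=[CH2:9]`

`CC(C)(C)[C:6]1=[CH:3][CH2:9][O:1][S@:5](=O)[CH2:8]1>>CC(C)(C)[C:6]([CH:3]=[CH2:9])=[CH2:8].O=[S:5]=[O:1]`

One class holds both reactions shown: taken from left to right as drawn, either one is a retro-hetero-Diels-Alder loss of sulfur dioxide from a sultine to a diene.

The hydrogen member and the tert-butyl member share one reacting framework, and each label names the same atom in both. On the left-hand side stands a single molecule, a six-membered ring running S5, C8, C6, C3, C9, O1 and back to S5, with a further oxygen doubly bonded to S5. On the right-hand side stand two molecules: sulfur dioxide, made of S5, O1 and that further oxygen, and a diene, the open chain C8, C6, C3, C9. The bonds C8-S5 and C9-O1 break, and the ring is open. C8-C6, C3-C9 and O1-S5, single on the left-hand side, are double on the right-hand side; C6-C3 is double on the left-hand side and single on the right-hand side. The one group that is changed stands on C6: the hydrogen member has hydrogen there, and the tert-butyl member has a tert-butyl group. On the left-hand side C6 is a ring carbon next to C8, which is bonded to S5; on the right-hand side it is an inner carbon of the diene. On both sides the group sits directly on an atom whose bonds change.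

Reaction energies are ranked with their signs, the more negative being the lower, and not ranked at 1.0 kcal/mol or less apart; reactants and products keep the structures optimised at B3LYP-D3(BJ)/def2-SVP, where their harmonic frequencies are computed as well; neither the level nor the medium changes: each number is a reaction energy at B3LYP-D3(BJ)/def2-SVP in the gas phase; one definition serves both members: right-hand side less left-hand side, taken between the separate, relaxed molecules of the two sides; free energy is meant at 298.15 K, with each molecule as an ideal gas at 1 atm; one molecule ends as two in both reactions: translation and rotation are gained at the cost of vibration, a gain of entropy that the free energy counts and the electronic energy does not.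

In electronic energy the reaction energy of the hydrogen member is 14.4 kcal/mol and that of the tert-butyl member 19.4 kcal/mol, so that the hydrogen member lies 5.0 kcal/mol lower.

In free energy the hydrogen member shows a reaction energy of -1.6 kcal/mol, the tert-butyl member one of 2.9 kcal/mol; the difference comes to 4.5 kcal/mol, and the lower value belongs to the hydrogen member.

On paper, the tert-butyl member's reaction forwards and the hydrogen member's backwards add up to an exchange, whose energy is the tert-butyl member's reaction energy less the hydrogen member's.

From electronic energy to free energy, -16.0 kcal/mol is the shift of the hydrogen member's reaction energy and -16.5 kcal/mol that of the tert-butyl member's; with its sign, the difference is +5.0 kcal/mol before and +4.5 kcal/mol after the change, 0.5 kcal/mol apart.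

The count for this class covers 240 pairs built from 221 reactions: a pair's difference changes by a median of 0.4 kcal/mol, against 16.3 kcal/mol for a reaction energy alone, both as sizes; in eight pairs out of ten the change is 0.7 kcal/mol or less; 132 pairs can be ranked in electronic energy, and in free energy the ranking is unchanged in 121, reversed in none and lost, as too close, in 11; this pair is part of that count.

If a further pair from the class is to be judged, the difference in electronic energy serves as the estimate in free energy, to within 0.7 kcal/mol eight times out of ten; the lower member stays the lower in 121 of 132 pairs that can be ranked; for a single reaction energy the median shift is 16.3 kcal/mol, two times the difference's 0.4 kcal/mol or more; whether the harmonic treatment is right in itself, these counts do not say.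

This pair's own difference changes by 0.5 kcal/mol between the two settings, within the rule's 0.7 kcal/mol; and the hydrogen member keeps the lower reaction energy from electronic energy to free energy.

How often such an estimate holds was counted on some computed cases of the class; for further cases it may hold less often.

Oxidised sulfur needs a larger basis than def2-SVP. The electronic reaction energies are better taken from ωB97M-V/def2-TZVP, which on the same geometries gives +8.8 kcal/mol for the hydrogen member and +12.4 kcal/mol for the tert-butyl member. In free energy that makes -4.1 kcal/mol for the tert-butyl member, which is downhill, not uphill.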